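Start with the groups on the reacting atoms, and read them off the reaction as drawn: `COc1cccc([C:4](=[O:9])/[CH:1]=[CH:2]\[O:6][SiH3:5])c1>>COc1cccc(/[C:4]([O:9][SiH3:5])=[CH:1]/[CH:2]=[O:6])c1`. What sits on C4? On the left it is a ketone carbon: it carries the double-bonded O9, and its other two bonds go to C1 and to a benzene ring. On that ring a methoxy group stands meta to the bond to C4. What sits on C1 and C2? Each bears one hydrogen, and at the double bond between them C4 and O6 stand cis as drawn. O6 links C2 to Si5, and Si5 carries three hydrogens. O9, on the left, has C4 as its one neighbour.

And on the right? The benzene ring is still on C4, and C1 and C2 each still bear their hydrogen. Si5, with its three hydrogens, now sits on O9. C2 has become an aldehyde carbon, and at the new double bond between C4 and C1 the benzene ring stands trans to C2 as drawn, which places O9 cis to C2.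

As drawn, from left to right, this step is a 1,5-shift of a silyl group between the two oxygens of a silyl enol ether of a 1,3-dicarbonyl compound.

Which bonds does the step change? Two bonds carry the silyl group across: O9-Si5 forms and O6-Si5 breaks. The four bonds of the chain between the two oxygens then change their order. C4-C1 rises to a double bond, and C2-O6 rises to a double bond. O9-C4 drops to a single bond, and C1-C2 drops to a single bond. Follow the chain atom by atom and you count five: O6, C2, C1, C4, O9. Silicon stands on one end of it on the left and on the other end on the right.

Are the two ends alike? O9 belongs to the carbon that bears the benzene ring, and O6 to the carbon that bears a hydrogen. The two sides of the reaction are therefore two different molecules, isomers of each other: the left one has the ketone free and the silyl on the aldehyde end, the right one has the aldehyde free and the silyl on the aryl end. All the bonds that change lie along those five atoms and the silicon, and the benzene ring with its methoxy group stays on C4 on both sides.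

At B3LYP-D3(BJ)/def2-SVP in the gas phase: electronic energies, counted from the minimum at the reactant end of the path; a bond's progress is the share made of its change in Wiberg bond order between the path's two ends. The step has a barrier of 5.3 kcal/mol and a reaction energy of +0.9 kcal/mol. The saddle point has O9-Si5 at 1.90 Å (bond order 0.47) and O6-Si5 at 1.90 Å (bond order 0.48). 50%: so far, on the mean, the two forming and breaking bonds have come at the saddle point; over 31 steps of the class, computed alike, the median is 50%, and the middle eight tenths run from 49% to 50%: this step lies at the upper edge of that span, within a point of its end. Halved at the median of their reaction energies, +0.7 kcal/mol, these steps show a median of 49% at the saddle points of the less uphill half and of 50% in the other half: within a point of each other: in this class the two halves do not part; this step is of the more uphill half. Over 159 classes computed alike the classes' saddle points lie at a median of 26% in the most downhill third of the classes, by their median reaction energies (-108.0 kcal/mol to -34.6 kcal/mol), of 39% in the middle third and of 51% in the third at the uphill end (-9.5 kcal/mol to +38.3 kcal/mol); this step's class, at +0.7 kcal/mol, stands in the last third; for related steps textbooks know this direction, the more downhill the earlier the saddle point, as the Hammond postulate. On a next step of this step's class allow for one point to either side of the class's median: eight of ten or more of its steps lie within that.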